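`C[C-:4](C)/[NH+:5]=[N:2]\N.O[CH3:6]`

Two methyl groups sit on the reacting carbon C4 in the step drawn as `C[C-:4](C)/[NH+:5]=[N:2]\N.O[CH3:6]>>C[C:4](C)([NH:5][NH:2]N)[CH2:6]O`. A carbon-carbon bond forms, a hydrogen-nitrogen bond forms, a carbon-hydrogen bond breaks and a nitrogen-nitrogen double bond becomes a single bond: this step and the other members of its class, steps that start from two molecules, taken from a public data set and computed anew, share this pattern of bonds. Membership goes by the changing bonds and by which of them share an atom, not by what else the molecules bear; the largest member has 9 non-hydrogen atoms. The first molecule has an open chain of one carbon and three nitrogens. Its carbon end, C4, carries a formal negative charge and is bonded to N5 as well as to the two methyl groups. N5 bears one hydrogen and a formal positive charge, and the two charges leave the molecule neutral as a whole. A double bond joins N5 to N2, which carries a terminal amino group and no hydrogen. The second molecule is methanol, in which C6 bears the hydroxyl group, two hydrogens and H6, the hydrogen that changes partner. C4-C6 forms between the carbanionic carbon and the methanol carbon, N2-H6 forms, and C6-H6 breaks. The product `C[C:4](C)([CH2:6]O)[NH:5][NH:2]N` has C4 as a neutral carbon bearing a hydroxymethyl group, and its formal charges are gone. N5 is now a neutral amine nitrogen with a single bond to N2, and N2 bears the former H6 beside its amino group. Counted from the separated molecules: electronic energies, gas phase, geometries from B3LYP-D3(BJ)/def2-SVP throughout. -6.3 kcal/mol: by so much this step's barrier moves from B3LYP/def2-SVP, 39.4 kcal/mol, to B3LYP-D3(BJ)/def2-SVP, 33.1 kcal/mol. The 44 steps of its class computed alike show -5.6 kcal/mol in the median for that change, eight of ten between -6.8 kcal/mol and -4.4 kcal/mol: this step lies inside that span. For a next step of this class computed alike, add the class's median to its barrier at B3LYP/def2-SVP and allow 1.2 kcal/mol either way for the barrier at B3LYP-D3(BJ)/def2-SVP: in the class itself that held for eight of ten or more of the steps. With nothing added this step's barriers at B3LYP/def2-SVP and at B3LYP-D3(BJ)/def2-SVP lie 6.3 kcal/mol apart; once the median is added the distance is 0.7 kcal/mol (the sum: 33.8 kcal/mol): within the allowance. This step is itself among the 44 steps counted.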